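The forecaster thought at once of a shift of the carboxamide carbon across a three-carbon unit. Let us put the structures on the board and follow that thought. We start from `C=[C:4]([C:2](N)=O)[C:3](N)=[CH2:9]` and we end at `C=[C:4]=[C:3](N)[CH2:9][C:2](N)=O`. C2 is the carbon of the carboxamide group. In the reactant it sits on C4, which also carries a methylene group by a double bond. C3 is the neighbour of C4 and bears the amino group. C9 is the methylene end on C3. Reading the two drawings against each other, C2-C4 breaks and C2-C9 forms. C4-C3 rises to a double bond. C3-C9 drops to a single bond. C4 thereby ends with two double bonds, and C9 ends as a saturated methylene that carries the amide. The reacting atoms C2, C4, C3 and C9 make a ring of four atoms at the saddle point.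

How did the reasoning go from there? The forecaster pictured the migrating carbon bridging both ends of the three-carbon unit in one tight arrangement. It reasoned that the amino group on the middle carbon would give the two ends only weak help. It thought that the carbonyl group could take up some electron density and should ease the shift compared with a plain alkyl group. From these two points the forecaster inferred its value for the barrier. The forecaster judged the product to be the poorer of the two minima, since the amide would give up its conjugation with the diene. The forecaster therefore expected a late transition state. For the two partial bonds it guessed lengths as they should be for bonds caught midway, with the forming one expected to be the shorter of the pair.

Now we turn to the geometry of the saddle point, starting with the new bond. The optimised structure has C2-C9 at 1.68 Å at the transition state, against C2-C9 at 1.53 Å at the product end of the path. The blind forecast of 2.10 Å for C2-C9 at the transition state is 0.42 Å longer than the calculated value. Next we look at the old bond. We find C2-C4 at 1.52 Å at the reactant end of the path and then C2-C4 at 1.69 Å at the transition state. On this distance, the forecast of 2.18 Å for C2-C4 is 0.49 Å longer than the calculated value.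

How far have the bonds come in electronic terms? A word on definitions is needed here: by bond order is meant the Wiberg bond order in the IAO basis, by charge the IAO charge, at B3LYP-D3(BJ)/def2-SVP. In the calculation, C2-C9 stands at 79% of its change in bond order at the transition state, and C2-C4 stands at 26% of its change in bond order. For the pair, the two forming and breaking bonds have made 53% of their change in bond order on average. We also note a synchronicity of 0.50 at the transition state. As for the place of the saddle point on the path, the blind forecast that the transition state would be late does not hold: the saddle point is central.

What remains on our board is the height of the climb. Our convention comes before any value: unless something else is named, an energy here is an electronic energy at ωB97M-V/def2-TZVP on geometries from B3LYP-D3(BJ)/def2-SVP in the gas phase, and a barrier is counted from the minimum at the reactant end of the path. For a check across methods on the same geometries we have a barrier in electronic energy above the minimum at the reactant end of the path at B3LYP-D3(BJ)/def2-SVP in the gas phase that comes to 73.5 kcal/mol. Beside it stands a barrier in electronic energy above the minimum at the reactant end of the path at M06-2X/def2-TZVP//B3LYP-D3(BJ)/def2-SVP in the gas phase that comes to 74.1 kcal/mol. The calculation then gives a barrier in electronic energy above the minimum at the reactant end of the path at ωB97M-V/def2-TZVP//B3LYP-D3(BJ)/def2-SVP in the gas phase that comes to 72.2 kcal/mol. The blind forecast of 40.0 kcal/mol for the barrier in electronic energy above the minimum at the reactant end of the path at ωB97M-V/def2-TZVP//B3LYP-D3(BJ)/def2-SVP in the gas phase lies 32.2 kcal/mol under the calculated value.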